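The first thought on seeing `C/[CH:2]=[N:7]/[O:3][CH2:9]C>>C/[CH:2]=[N+:7](/[O-:3])[CH2:9]C` is of a shift: the ethyl group, attached through C9, passes from O3 to the neighbouring N7, and the nitrogen-oxygen bond stays in place. Read as drawn, the step has one bond that forms, C9-N7, and one that breaks, C9-O3. The reactant `C/[CH:2]=[N:7]/[O:3][CH2:9]C` is neutral throughout; the product `C/[CH:2]=[N+:7](/[O-:3])[CH2:9]C` carries a formal positive charge on N7 and a formal negative charge on O3. C2 keeps its methyl group and is doubly bonded to N7 in both drawings, and the methyl end of the ethyl group stays attached to C9.

The forecaster pictured a transition state with C9 bridging N7 and O3. It reasoned that C9 would have to pass through a five-coordinate, partly cationic situation. The forecaster thought that the lone pair on nitrogen would have to be redirected toward the incoming carbon. The forecaster assumed that the ethyl group would offer no relief of the kind an allyl or benzyl group might give. The forecaster judged that the product should lie above the reactant, with its separated formal charges set against neutral bonds. It concluded that the transition state should resemble the product and be late. Both bonds that change at C9 were expected to span a bridging distance at that point, with C9-N7 the shorter of the two. The forecaster reasoned that the barrier would reflect the energy of the product and the cost of the bridge together, and that no stabilizing group would lower it.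

The geometry comes first among the computed results. Along the path the bonds change in one stage. On the oxygen side the path opens with a C9-O3 distance of 1.42 Å at the reactant end of the path. The computed geometry then has a C9-O3 distance of 1.93 Å at the transition state. The forecast of 2.03 Å for C9-O3 was 0.10 Å too long, which counts as a hit. On the nitrogen side the same structure has a C9-N7 distance of 1.85 Å. For this bond, the forecast of 1.98 Å for C9-N7 was 0.13 Å too long, which counts as a hit. The path ends with a C9-N7 distance of 1.49 Å at the product end of the path.

How far the bonds have come is a matter of electron count between the atoms, and bond orders are Wiberg bond orders in the IAO basis and charges are IAO charges. The optimised structure carries a C9-N7 bond order of 0.46 at the transition state and a C9-O3 bond order of 0.36, next to a C2-N7 bond order of 1.73. Put as progress, C9-N7 stands at 49% of its change in bond order, and C9-O3 stands at 67% of its change in bond order. The two forming and breaking bonds have made 58% of their change in bond order on average. Regarding its position along the path, the blind forecast that the transition state would be late does not hold: the transition state is central.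

The charges can be read atom by atom. The calculation sets N7 with a charge of -0.12 e at the reactant end of the path beside N7 with a charge of 0.01 e at the transition state. The oxygen atom appears as O3 with a charge of -0.29 e at the reactant end of the path and O3 with a charge of -0.48 e at the transition state. The carbon that moves appears as C9 with a charge of -0.02 e at the reactant end of the path and C9 with a charge of 0.01 e at the transition state.

What remains is the height of the path. Here energies are given in electronic energy at B3LYP-D3(BJ)/def2-SVP in the gas phase, unless something else is named, and a barrier is counted from the minimum at the reactant end of the path. For the step as a whole the calculation has a reaction energy in electronic energy between the minima at the two ends of the path at B3LYP-D3(BJ)/def2-SVP in the gas phase that comes to 6.1 kcal/mol. One recomputation of the energy on those geometries yields a 75.7 kcal/mol barrier in electronic energy above the minimum at the reactant end of the path at ωB97M-V/def2-TZVP//B3LYP-D3(BJ)/def2-SVP in the gas phase. A second yields a 78.3 kcal/mol barrier in electronic energy above the minimum at the reactant end of the path at M06-2X/def2-TZVP//B3LYP-D3(BJ)/def2-SVP in the gas phase. The method that supplied the geometries finally gives a 75.2 kcal/mol barrier in electronic energy above the minimum at the reactant end of the path at B3LYP-D3(BJ)/def2-SVP in the gas phase, and the blind forecast of 52.0 kcal/mol for the barrier in electronic energy above the minimum at the reactant end of the path at B3LYP-D3(BJ)/def2-SVP in the gas phase was 23.2 kcal/mol too low.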